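I start from the drawing. The first partner is `C[C:3]#[N+:5][CH2-:2]`: C2 is a methylene end with a formal negative charge, N5 next to it carries the positive charge, and C3 bears a methyl group. The second partner is `C[C:6]([N+](=O)[O-])=[CH2:8]`: C8 is a bare methylene end, while C6 carries both a methyl group and the nitro group. The product is `C[C:3]1=[N:5][CH2:2][CH2:8][C@@:6]1(C)[N+](=O)[O-]`. So C3-C6 forms and C2-C8 forms, and a five-membered ring closes. C6-C8 drops to a single bond, and C3-N5 drops from a triple to a double bond.

What I want is the barrier. But which barrier? In which kind of energy, and counted from where? I fix a convention before anything else: the level is ωB97M-V/def2-TZVP//B3LYP-D3(BJ)/def2-SVP in the gas phase and the energies are given in electronic energy, unless something else is named; a barrier is counted from the separated molecules.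

In that convention the saddle point gives a -1.2 kcal/mol barrier in electronic energy above the separated molecules at ωB97M-V/def2-TZVP//B3LYP-D3(BJ)/def2-SVP in the gas phase. I take that as my reference number.

Now I go through the kinds of energy, one at a time. With vibrations at rest included I get a -0.1 kcal/mol barrier in electronic energy with zero-point energy above the separated molecules at ωB97M-V/def2-TZVP//B3LYP-D3(BJ)/def2-SVP in the gas phase. Next comes a -0.5 kcal/mol barrier in enthalpy above the separated molecules at ωB97M-V/def2-TZVP//B3LYP-D3(BJ)/def2-SVP in the gas phase. Then the step to free energy, where the calculation yields a 12.4 kcal/mol barrier in free energy (harmonic, 1 atm) above the separated molecules at ωB97M-V/def2-TZVP//B3LYP-D3(BJ)/def2-SVP in the gas phase.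

How are the soft vibrations handled? After Grimme, the entropy of each vibration is blended between that of a harmonic oscillator and that of a free rotor, leaning toward the rotor as the vibration gets softer, while zero-point energy and enthalpy stay harmonic. With this treatment I find a 12.6 kcal/mol barrier in free energy (low modes after Grimme, 1 atm) above the separated molecules at ωB97M-V/def2-TZVP//B3LYP-D3(BJ)/def2-SVP in the gas phase.

What does the standard state do? Keeping the same treatment of soft vibrations, the computed value is a 10.7 kcal/mol barrier in free energy (low modes after Grimme, 1 M) above the separated molecules at ωB97M-V/def2-TZVP//B3LYP-D3(BJ)/def2-SVP in the gas phase.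

Now the other question: from where do I count? The two partners form a complex on the way in. That complex is a starting point of its own. Counting from it, the same saddle point stands for a 4.4 kcal/mol barrier in electronic energy above the complex of the two partners at ωB97M-V/def2-TZVP//B3LYP-D3(BJ)/def2-SVP in the gas phase. In free energy from that zero it is a 7.0 kcal/mol barrier in free energy (harmonic, 1 atm) above the complex of the two partners at ωB97M-V/def2-TZVP//B3LYP-D3(BJ)/def2-SVP in the gas phase.

How far apart do the two zeros lie at the level of the geometry? There, counted from the complex of the two partners the barrier in electronic energy at B3LYP-D3(BJ)/def2-SVP in the gas phase is 7.9 kcal/mol higher than counted from the separated molecules. One caution: in a basis of this size each partner borrows the other's basis functions once the two are close, which lowers the complex and the transition state by a few kcal/mol against the separated molecules (basis-set superposition).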